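How high is the barrier when a methyl radical adds to this ring, and how long is the new bond at the saddle point?

Let us begin with what the forecaster could see: the structures of the substrate, the methyl radical and the product, and the bonds that change. It could see no number from the calculation.

The step as drawn is `[c:8]1(O)[cH:5][cH:1]c([C@H]2N(CC[C@H]([C@@H]2[N+](=O)[O-])c2c(cccc2)Br)Cc2cnccc2)cc1N.[CH3:3]>>C1(N)C=C([C@H]2N(CC[C@H]([C@@H]2[N+](=O)[O-])c2c(Br)cccc2)Cc2cccnc2)[CH:1][C@H:5]([CH3:3])[C:8]=1O`.

The drawing shows an addition of a small carbon radical to a ring carbon of a six-membered aromatic ring.

Read the left side first. C8 carries the hydroxyl group, and C5 is a ring carbon bearing a hydrogen between C1 and C8. C1 is joined to the ring carbon that holds the saturated six-membered nitrogen ring with its nitro, bromophenyl and pyridylmethyl groups. On the right side, C5-C3 is a new bond, C1-C5 and C5-C8 drop to single bonds, and C1 is drawn as the radical centre.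

The forecaster reasoned that the ring would give up its aromatic stabilisation at C5. It expected that loss to impose a barrier on a step that should release energy. It expected the distant nitro, bromophenyl and pyridylmethyl groups to have only a weak direct influence. The forecaster argued that the hydroxyl group should help modestly because C8 would share the spin. It expected polar effects to be small because the methyl radical should be nearly neutral. The forecaster concluded that the barrier should sit close to that of methyl addition to plain benzene, or slightly under it. It reasoned that the transition state should come early. The forecaster inferred that the forming bond should remain long, beyond a normal single bond.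

Now for the calculation.

Both geometries and energies stem from OrbMol v2 (a neural network potential).

The zero is the isolated molecules, with gas-phase electronic energy.

This step has a barrier of 7.9 kcal/mol. The path was followed from a single starting conformer.

The blind forecast of 7.5 kcal/mol for the barrier turned out 0.4 kcal/mol too low.

The overall balance of the step is a -17.3 kcal/mol reaction energy, between the separate, relaxed molecules of the two sides.

Now the geometry, with the two ring bonds at C5 as the place to look. The computation returns C1-C5 at 1.39 Å at the reactant end and C5-C8 at 1.38 Å at the path's reactant end. Next come C1-C5 at 1.42 Å in the transition state and C5-C8 at 1.41 Å at the saddle. Then come C1-C5 at 1.50 Å in the path's last minimum and C5-C8 at 1.49 Å at the product end.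

The new bond there has C5-C3 measuring 1.55 Å at the end of the path. Then comes C5-C3 at 2.16 Å in the transition state.

The forecast of 2.29 Å for C5-C3 turned out 0.13 Å too long. The potential imitates ωB97M-V in def2-TZVPD. A fit to DFT on similar steps raised the energy of the separated reactants by four tenths of a kcal/mol.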